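`C[C:5]1=[CH:2][CH:7]=[CH:8]C1.O=[N+]([O-])[C:9]#[C:1]C(F)(F)F`

What does the single change from a methyl group to a cyano group on C5 do to the reaction of a substituted cyclopentadiene with the alkyne `O=[N+]([O-])C#CC(F)(F)F`?

The methyl member is drawn as `C[C:5]1=[CH:2][CH:7]=[CH:8]C1.O=[N+]([O-])[C:9]#[C:1]C(F)(F)F>>C[C@@:5]12C[C@@H:8]([CH:7]=[CH:2]1)[C:9]([N+](=O)[O-])=[C:1]2C(F)(F)F`, the cyano member as `N#C[C:5]1=[CH:2][CH:7]=[CH:8]C1.O=[N+]([O-])[C:9]#[C:1]C(F)(F)F>>N#C[C@:5]12C[C@H:8]([CH:7]=[CH:2]1)[C:9]([N+](=O)[O-])=[C:1]2C(F)(F)F`. Both share the five-membered ring with its methylene, the alkyne carbon C9 bearing the nitro group, and the alkyne carbon C1 bearing the trifluoromethyl group. The diene runs C5, C2, C7, C8, and its two ends meet the alkyne: two bonds form, C5-C1 and C8-C9. The reacting atoms C5, C2, C7, C8, C9 and C1 form a ring of six atoms at the transition state. C2-C7 rises to a double bond, C5-C2 and C7-C8 drop to single bonds, and the triple bond C1-C9 becomes a double bond. In the product the old methylene bridges C5 and C8. The varied group thus stands on a reacting atom: C5 gains a bond to C1, keeps its group and ends as a bridgehead.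

How high is the barrier in each member? What charge sits on the reacting atoms at the transition state? Where does each reaction end?

For the energies, what follows is electronic energy at ωB97M-V/def2-TZVP on geometries from B3LYP-D3(BJ)/def2-SVP in the gas phase, with each barrier counted from the separated molecules, wherever nothing else is named. On the barrier, from the methyl member to the cyano member the barrier in electronic energy above the separated molecules at ωB97M-V/def2-TZVP//B3LYP-D3(BJ)/def2-SVP in the gas phase goes up by 6.3 kcal/mol, from 2.4 kcal/mol to 8.7 kcal/mol.

Now the transition states. By bond order is meant the Wiberg bond order in the IAO basis, by charge the IAO charge, at B3LYP-D3(BJ)/def2-SVP. The transition state is early in both members, and the two members are about the same in the mean share of their change in bond order that the two forming bonds have made, the charge on C9 and the synchronicity, all at the transition state.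

The group stands on C5. The bond to ask about next is C5-C1. At its ring end, the charge on C5 at the transition state of the cyano member, -0.01 e, is more negative than that at the transition state of the methyl member, 0.07 e. At its alkyne end, the methyl member carries -0.12 e on C1 at the transition state of the methyl member, and the cyano member carries -0.10 e on C1 at the transition state of the cyano member.

Then comes C8-C9, which joins the unsubstituted end of the diene to the carbon bearing the nitro group. At the diene end of that bond, the methyl member carries -0.11 e on C8 at the transition state of the methyl member, and the cyano member carries -0.09 e on C8 at the transition state of the cyano member.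

The end of the step comes next: the reaction energy in electronic energy between the separate, relaxed molecules of the two sides at ωB97M-V/def2-TZVP//B3LYP-D3(BJ)/def2-SVP in the gas phase for the methyl member, -58.8 kcal/mol, is lower than that for the cyano member, -51.2 kcal/mol.

One comparison of the two barriers remains: the barrier in electronic energy above the separated molecules at B3LYP-D3(BJ)/def2-SVP in the gas phase for the cyano member, 3.9 kcal/mol, is higher than that for the methyl member, -3.1 kcal/mol.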